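`C[O:3][C:1][CH2:5]F`

A methoxy group, joined through O3, sits on C1, and a fluorine atom sits on the neighbouring C5, in the reaction as drawn: `C[O:3][C:1][CH2:5]F>>C[O:3]/[CH:1]=[CH:5]\F`.

The step drawn here, read from left to right, is a 1,2-shift of hydrogen in a singlet carbene.

What is the reactant? In `C[O:3][C:1][CH2:5]F`, C1 is drawn with two neighbours, O3 and C5, and it bears no hydrogen. This atom is the carbene carbon. C5 carries the fluorine atom and two hydrogens, one of which is the named H5. O3 links C1 to the methyl group. Neither the reactant nor the product contains a ring, and neither is drawn with a formal charge.

How do the two structures relate? They hold the same atoms, so the step joins two isomers. One molecule stands on each side of the arrow, and no partner enters.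

Which bonds change? H5-C5 breaks and H5-C1 forms, so one hydrogen is exchanged between the two neighbouring carbons. C5-C1, a single bond in the reactant, rises to a double bond. O3-C1 is drawn as a single bond on both sides of the arrow. The unnamed hydrogen and the fluorine atom stay on C5, and the methyl group stays on O3.

What is new in the product? In `C[O:3]/[CH:1]=[CH:5]\F`, a carbon-carbon double bond joins C1 and C5. C1 now bears the former H5 and the methoxy group, and C5 bears the fluorine atom and a single hydrogen.

Both barriers count from the reactant at its lowest located minimum, at B3LYP-D3(BJ)/def2-SVP in the gas phase, with geometries and harmonic frequencies of that level; in this class one molecule passes through the saddle point. Added here is the change in zero-point energy, the energy that a molecule's vibrations keep even at absolute zero. A correction of -2.2 kcal/mol leads from 18.3 kcal/mol in electronic energy to 16.1 kcal/mol with zero-point energy. 117 reactions of the class are counted: their median correction is -2.0 kcal/mol, and four of five run from -2.6 kcal/mol to -1.6 kcal/mol. A margin of 0.6 kcal/mol around the electronic barrier less 2.0 kcal/mol took in at least four in five of these reactions: keep it for a further reaction. 18.3 kcal/mol less 2.0 kcal/mol leaves 16.3 kcal/mol; computed: 16.1 kcal/mol; the gap, 0.2 kcal/mol, lies inside the margin.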